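Which bonds change in this step, and how high is its barrier?

Let us start with what sits on the reacting atoms in the reaction as drawn: `C[C:3]1(C)[S:1][CH:8]=[CH:6][CH:9]=[C:7]1CC#N>>C[C:3](C)=[C:7](CC#N)/[CH:9]=[CH:6]\[CH:8]=[S:1]`. The step drawn here, read from left to right, is a six-electron ring opening of a 2H-thiopyran, in which the bond from sulfur to the saturated ring carbon breaks, to an open-chain thiocarbonyl compound with a cis middle double bond. C3 is the saturated ring carbon: it carries two methyl groups and is bonded to S1 and C7. C7, next to it, carries a cyanomethyl group and is double-bonded to C9. C9, C6 and C8 each bear one hydrogen; C6 is double-bonded to C8, and a single bond joins C8 to S1 in the six-membered ring. S1 carries no substituent.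

The bond that breaks is S1-C3. S1-C8 rises to a double bond, and C8 now bears its hydrogen at the thiocarbonyl end of the chain. C3-C7 rises to a double bond, with the two methyl groups at its C3 end and the cyanomethyl group at its C7 end. C9-C6 rises to a double bond in the middle of the chain. C7-C9 and C6-C8 each drop to a single bond.

On geometries from B3LYP-D3(BJ)/def2-SVP throughout: electronic energies in the gas phase, with barriers from the reactant at its lowest located minimum. At B3LYP-D3(BJ)/def2-SVP this step's barrier is 24.6 kcal/mol, at ωB97M-V/def2-TZVP 32.5 kcal/mol: a move by +7.9 kcal/mol. Over 290 steps of the class, computed alike, that change has a median of +8.0 kcal/mol; its middle eight tenths run from +7.2 kcal/mol to +8.5 kcal/mol: this step lies inside that span. The ωB97M-V/def2-TZVP barrier of a next step computed alike is estimated from its B3LYP-D3(BJ)/def2-SVP barrier by adding the class's median, and 0.8 kcal/mol is the allowance: for eight of ten or more of the counted steps the allowance was enough. With nothing added this step's barriers at B3LYP-D3(BJ)/def2-SVP and at ωB97M-V/def2-TZVP lie 7.9 kcal/mol apart; adding the median gives 32.6 kcal/mol and leaves 0.1 kcal/mol: within the allowance. This step belongs to the 290 steps counted.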